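How high is the barrier when the allyl group moves from boron to carbon in this adduct?

Let us come to the height slowly and start with the drawing: `Fc1cc(F)cc(C[N+:5]([B-:2](F)(F)[CH2:9][CH:3]=[CH2:8])=[CH2:1])c1>>Fc1cc(F)cc(C[N:5]([B:2](F)F)[CH2:1][CH2:8][CH:3]=[CH2:9])c1`

As drawn, from left to right, this step is a transfer of the allyl group from boron to the imine carbon within the adduct of an allylborane with an imine, over a ring of six, giving an aminoborane.

Read the left side atom by atom. N5 carries the benzyl group with its two ring fluorines, a bond to B2 and a double bond to C1, and the formal charges are plus on N5 and minus on B2. Besides its two fluorines, B2 holds the allyl chain, which runs from C9 through C3 to the terminal C8. Now compare the right side. C8-C1 forms and C9-B2 breaks. In the same step C3-C9 rises to a double bond, C8-C3 drops to a single bond, and N5-C1 drops to a single bond. Follow the atoms round and you get C8, C3, C9, B2, N5, C1, then back to C8.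

Before we ask about the saddle point, one convention: by bond order is meant the Wiberg bond order in the IAO basis, by charge the IAO charge, at B3LYP-D3(BJ)/def2-SVP.

So, what does the saddle point look like, and how far has each bond changed there? It has a single imaginary frequency of 343i cm-1, and its six-membered ring of reacting atoms is a chair. The optimised structure has 2.11 Å for C8-C1 and 1.80 Å for C9-B2 at the transition state. For comparison, the ends of the path have C9-B2 measuring 1.64 Å at the reactant end of the path and C8-C1 measuring 1.54 Å at the product end of the path. As for progress, C8-C1 has made 41% of its change in bond order at the transition state, and C9-B2 has made 29% of its change in bond order. The two forming and breaking bonds have made 35% of their change in bond order on average. What of the bond between nitrogen and boron, drawn single on both sides? The saddle point has a B2-N5 bond order of 0.86.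

Where, then, does this point lie between reactant and product? This is an early transition state, and the path has a single stage.

Now your question about height. The level is ωB97M-V/def2-TZVP//B3LYP-D3(BJ)/def2-SVP in the gas phase, the energies are given in free energy (harmonic, 1 M) and a barrier is counted from the reactant at its lowest located minimum, unless something else is named. For the climb to the saddle point, the calculation gives an 8.7 kcal/mol barrier above the reactant at its lowest located minimum, in free energy (harmonic, 1 M) at ωB97M-V/def2-TZVP//B3LYP-D3(BJ)/def2-SVP in the gas phase.

And where does the step end? The profile closes with a reaction energy of -26.0 kcal/mol between the reactant and the product, each at its lowest located minimum, in free energy (harmonic, 1 M) at ωB97M-V/def2-TZVP//B3LYP-D3(BJ)/def2-SVP in the gas phase.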